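`Fc1ccc([C:7]#[N+:2][O-:3])cc1.FC(F)(F)[C:4]#[CH:1]`

On the left of the scheme, C7 carries a fluorophenyl ring and is triply bonded to N2, which bears the formal positive charge; O3, the terminal atom of that chain, bears the formal negative charge. On the other partner, C4 carries the trifluoromethyl group, and C1, at the opposite end of the triple bond, carries a hydrogen. The reaction as drawn is `Fc1ccc([C:7]#[N+:2][O-:3])cc1.FC(F)(F)[C:4]#[CH:1]>>Fc1ccc(-[c:7]2[n:2][o:3][c:4](C(F)(F)F)[cH:1]2)cc1`. As drawn, from left to right, this step is a 1,3-dipolar cycloaddition of a nitrile oxide to an alkyne.

Two bonds form, C7-C1 and O3-C4. C7-C1 joins the carbon bearing the fluorophenyl ring to the carbon bearing the hydrogen; O3-C4 joins the oxygen to the carbon bearing the trifluoromethyl group. Each of the two new bonds thus links one end of the chain C7, N2, O3 to one carbon of the alkyne. The product as drawn holds a five-membered ring. In that ring the fluorophenyl group stands on C7, the trifluoromethyl group on C4 and the hydrogen on C1. C7-N2 and C1-C4 are drawn triple on the left and stand as ring bonds on the right, and N2-O3 also lies within the new ring. Every atom drawn on the left reappears on the right, and the formal charges on N2 and O3 are absent from the product as drawn.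

What the drawing leaves open is where along the path the energy peaks and how high that peak stands. The setting, unless another is named: electronic energy, B3LYP-D3(BJ)/def2-SVP, the gas phase, with a barrier measured from the complex of the two partners. By bond order is meant the Wiberg bond order in the IAO basis.

The atoms to look at along the path are C7 and C1, then O3 and C4. Once 3% of the stretch of the path in which the bonds change lies behind, the electronic energy at B3LYP-D3(BJ)/def2-SVP in the gas phase has come to 8.9 kcal/mol above the complex of the two partners; C7-C1 measures 2.51 Å (bond order 0.08), O3-C4 measures 2.49 Å (0.07).

Where on the path does the transition state lie? 25% of the stretch of the path in which the bonds change lies before the transition state. How far have C7-C1 and O3-C4 come at that point? At the transition state the two forming bonds stand, on average, at 19% of their change in bond order; under 40% counts as early and over 60% as late, so it is early; the per cent of the stretch measures something else, the place on the way. How high is the barrier? The climb comes out as a barrier that comes to 12.7 kcal/mol above the complex of the two partners, in electronic energy at B3LYP-D3(BJ)/def2-SVP in the gas phase. Beside it stands a barrier that comes to 14.9 kcal/mol above the complex of the two partners, in electronic energy at ωB97M-V/def2-TZVP//B3LYP-D3(BJ)/def2-SVP in the gas phase. Along the path the bonds change in one stage.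

The same two bonds, C7-C1 and O3-C4, are the ones to read again. Once 97% of the stretch of the path in which the bonds change lies behind, the electronic energy at B3LYP-D3(BJ)/def2-SVP in the gas phase has come to 59.4 kcal/mol below the complex of the two partners; C7-C1 measures 1.49 Å (bond order 1.17), O3-C4 measures 1.48 Å (1.03).

The path goes on beyond the point at 97% of that stretch: the energy there is still 20.3 kcal/mol above the minimum at the product end of the path. The calculation finds a reaction energy of -79.7 kcal/mol between the minima at the two ends of the path, in electronic energy at B3LYP-D3(BJ)/def2-SVP in the gas phase.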